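The forecaster saw the drawn structures, the bonds that change, the level and the medium. It could see no energy, no length and no charge from the calculation. The reaction as drawn is `COC/[CH:7]=[CH:2]/[CH:9]=[CH2:1].C/[CH:5]=[CH:3]/[N+](=O)[O-]>>COC[C@@H:7]1[CH:2]=[CH:9][CH2:1][C@H:5](C)[C@H:3]1[N+](=O)[O-]`. The step drawn here, read from left to right, is a Diels-Alder reaction. Partner A is `[CH2:1]=[CH:9]/[CH:2]=[CH:7]/COC`, which bears C1, C2, C7 and C9, and partner B is `C/[CH:5]=[CH:3]/[N+](=O)[O-]`, which bears C3 and C5. C1 is the unsubstituted methylene end of partner A, and C7 at the other end bears the methoxymethyl group. In partner B, C3 bears the nitro group and C5 bears the methyl group. C1-C5 and C7-C3 form. C1-C9, C2-C7 and C5-C3 drop to single bonds, and C9-C2 rises to a double bond. The product is a six-membered ring of carbon atoms.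

The forecaster reasoned that the nitro group would make C5 the most electrophilic carbon of partner B. It reasoned that C1 would be the most nucleophilic end of partner A. The forecaster expected C1-C5 to be well advanced, while C7-C3 should lag far behind. It thought that joining the two substituted carbons would hold C7-C3 back. The forecaster assumed that the methyl group on C5 would temper this imbalance. It judged that the barrier should sit somewhat above that of a strongly activated case. The forecaster concluded that a strongly exothermic step with one bond barely begun should have an early transition state.

Now to the saddle point itself, which has a single imaginary frequency of 411i cm-1. The path has a single stage. The optimised structure shows C1-C5 measuring 2.10 Å at the transition state; the forecast of 2.15 Å for C1-C5 proved 0.05 Å too long, which counts as a hit. On the other side of the ring-to-be it shows C7-C3 measuring 2.46 Å; the forecast of 2.75 Å for C7-C3 proved 0.29 Å too long. The finished ring has C1-C5 measuring 1.54 Å at the product end of the path and C7-C3 measuring 1.55 Å.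

Lengths alone give a rough idea of progress, so bond orders come next. Bond orders are Wiberg bond orders in the IAO basis and charges are IAO charges, at B3LYP-D3(BJ)/def2-SVP. Between the reacting carbons the calculation finds C1-C5 with a bond order of 0.43 at the transition state and C7-C3 with a bond order of 0.23. C1-C5 has covered 43% of the way to its product bond order, and C7-C3 has covered 24% of the way to its product bond order. On average the two forming bonds stand at 33% of their change in bond order. The same structure has a synchronicity of 0.71 at the transition state. On the position of the saddle point along the path, the blind forecast that the transition state would be early holds: the transition state is early.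

A synthetic chemist would look at the frontier orbitals next. Partner A offers the HOMO of partner A at -6.2 eV at B3LYP-D3(BJ)/def2-SVP, and partner B offers the LUMO of partner B at -2.4 eV at B3LYP-D3(BJ)/def2-SVP. The gap from the HOMO of partner A to the LUMO of partner B at B3LYP-D3(BJ)/def2-SVP, 3.7 eV, is smaller than the gap from the HOMO of partner B to the LUMO of partner A at B3LYP-D3(BJ)/def2-SVP, 7.2 eV. At the saddle point, partner A has given up 0.16 e of charge at the transition state, and partner B has taken up 0.16 e of charge at the transition state.

That leaves the height of the climb. The setting, unless another is named: electronic energy, ωB97M-V/def2-TZVP//B3LYP-D3(BJ)/def2-SVP, the gas phase, with a barrier measured from the separated molecules. The cost of bending both partners into shape is the place to begin. The 18.1 kcal/mol of electronic energy to distort partner A, the 12.4 kcal/mol of electronic energy to distort partner B and the electronic interaction energy of -24.1 kcal/mol between them add up to the barrier of 6.4 kcal/mol in electronic energy above the separated molecules at B3LYP-D3(BJ)/def2-SVP in the gas phase. Across the five methods, on the geometries optimised at B3LYP-D3(BJ)/def2-SVP, the saddle point's and those of the minima on both sides, the barrier in electronic energy above the separated molecules in the gas phase comes to 6.4 kcal/mol at B3LYP-D3(BJ)/def2-SVP, 17.8 kcal/mol at B3LYP/6-31G(d), 10.6 kcal/mol at M06-2X/6-311+G(d,p), 9.1 kcal/mol at PBE0-D3(BJ)/def2-TZVP and 14.3 kcal/mol at ωB97M-V/def2-TZVP. The blind forecast of 19.0 kcal/mol for the barrier in electronic energy above the separated molecules at ωB97M-V/def2-TZVP//B3LYP-D3(BJ)/def2-SVP in the gas phase proved 4.7 kcal/mol too high.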